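`[CuH:1]<-1(<-[CH2:4]=[CH:2]1CCSc1c2c(ncn1)n(Cc1cnccc1)nc2)<-[C]1N(c2c(cc(C)cc2C)C)CCN1c1c(C)cc(cc1C)C`

The organic partner is a terminal alkene, held side-on on Cu1 through C2 and C4, and Cu1 carries the hydrogen H1 as well: `[CuH:1]<-1(<-[CH2:4]=[CH:2]1CCSc1c2c(ncn1)n(Cc1cnccc1)nc2)<-[C]1N(c2c(cc(C)cc2C)C)CCN1c1c(C)cc(cc1C)C>>[Cu:1](<-[C]1N(c2c(cc(C)cc2C)C)CCN1c1c(C)cc(cc1C)C)[CH2:4][CH2:2]CCSc1c2c(n(Cc3cnccc3)nc2)ncn1`. C2 bears the sole substituent of the alkene, a chain that runs through a thioether sulfur to a fused bicyclic heteroaromatic ring system, and that ring system carries a pyridylmethyl group on one of its nitrogen atoms. None of that substituent touches the metal in the drawing. Cu1 holds three partners at the start: the alkene, H1 and a carbene carbon. The ligands of Cu1 at the start include a dimesityl imidazolidinylidene carbene. In the end structure the chain hangs from a methylene carbon, C2, joined to C4, and the carbene sits on Cu1 as before. The change drawn is an insertion of an alkene into a copper-hydrogen bond that leaves copper on the end carbon. In the drawing C2-H1 forms while Cu1-H1 and Cu1-C2 break. OrbMol v2 (a neural network potential) yielded structures and energies; the potential was trained to reproduce ωB97M-V/def2-TZVPD, and geometries and energies carry a correction from a small network, which learned at that level from related steps but from none that leave copper on the end carbon. Some matters need stating before the geometries. What set the direction of addition? The drawing fixed the direction of addition, the calculation did not choose it, and the direction that puts Cu1 on C2 is not told here. Does the hydride go to the alkene before it goes to any other group of the molecule? Whether the hydride would take another group of the molecule first was not examined. Which spin state was used? The complex was taken as a singlet throughout. The geometries can now be followed, beginning with the moving hydrogen. Cu1-H1 is 1.57 Å in the first minimum and 1.62 Å in the transition state. C2-H1 is 1.60 Å at the saddle point. The carbon framework on the metal comes next. Cu1-C2 runs from 2.03 Å in the first minimum to 2.02 Å at the saddle. C2-C4 goes from 1.38 Å in the first minimum to 1.44 Å in the transition state. Bond lengths at the end are left out, as too few were checked. The energies complete the account of this step. Counting starts at the first minimum, with gas-phase electronic energy. The forward step carries a 14.3 kcal/mol barrier. The barrier belongs to one starting conformer. The second minimum sits 20.2 kcal/mol below the first, which gives an activation barrier of 34.5 kcal/mol for the way back. The electronic energies hold no zero-point energy, and a hydrogen moves in this step.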